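Consider the fragmentation `[H]/N=[CH:9]\[C:8](C)=[C:1](\N)[O:7]C>>[H]/N=[CH:9]\[O:7]C.C[C:8]#[C:1]N`, in which one molecule gives two. How high is the barrier above the reactant, and which of C9-O7 and C8-C9 is further along at the transition state? The answer is wanted in the following convention. Bond orders (Wiberg, IAO basis) and IAO charges are ours, at B3LYP-D3(BJ)/def2-SVP on the geometries of the RGD1 data set. The saddle point and the energies are that set's own: electronic energies at B3LYP-D3/TZVP in the gas phase, each side as the set optimised it, each molecule on its own. The set assigned the saddle point to this reaction with a trained classifier, and it reports no path followed from it at a DFT level.

The solution begins with the drawn structures. In the reactant, C9 is the imine carbon and is bonded to C8; C8 is doubly bonded to C1, and C1 bears an amino group and the methoxy oxygen O7. In the products, O7 is bonded to C9, while C8 and C1 share a triple bond in the aminoalkyne. C9-O7 therefore forms, while C8-C9 breaks and C1-O7 breaks. The reacting atoms C1, C8, C9 and O7 form a ring of four atoms at the transition state.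

How far has each of the three bonds changed at that one geometry? On the new bond and the carbon-carbon bond, C9-O7 stands at 57% of its change in bond order at the transition state, and C8-C9 stands at 26% of its change in bond order. For the remaining bond, C1-O7 stands at 82% of its change in bond order. The comparison asked for is then direct: at the transition state, C8-C9 is less advanced than C9-O7.

What does the four-membered arrangement cost in energy? The calculation gives a barrier above the reactant that comes to 80.4 kcal/mol. How do the two sides compare? The computed result is a reaction energy of 36.8 kcal/mol. For the back reaction the same data yield a reverse barrier of 43.6 kcal/mol above the separate products.

Answer: a barrier of 80.4 kcal/mol above the reactant at B3LYP-D3/TZVP; C9-O7 further along than C8-C9 at the transition state.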